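`CO[c:2]1[cH:1][cH:5]o[cH:7]1.NC(=O)[CH:6]=[CH2:8]`

Start with what the drawings show and ask what they can settle. The furan `CO[c:2]1[cH:1][cH:5]o[cH:7]1` has a methoxy group on C2, and C2 is joined to C1 and to C7. Its partner is an alkene with a methylene end at C8 and a group on C6: `[CH2:8]=[CH:6]C(N)=O` in the carbamoyl member, `[CH2:8]=[CH:6]C=O` in the formyl member. Two bonds form, C5-C6 and C7-C8. The one change, carbamoyl for formyl, therefore sits directly on an atom that gains a bond.

What can be said before any calculation? From the structures the forecaster reasoned that the amino group of the carbamoyl member would push density back toward the alkene. The forecaster expected the formyl group to act as the more demanding acceptor. It expected the formyl member to have the lower barrier. It also guessed the size of the gap between the two barriers.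

What follows is electronic energy at ωB97M-V/def2-TZVP on geometries from B3LYP-D3(BJ)/def2-SVP in the gas phase wherever nothing else is named, with each barrier counted from the separated molecules. The members are compared by their exo transition states, and the endo ones are left out. The blind forecast that the formyl member would have the lower barrier holds: the barrier in electronic energy above the separated molecules at ωB97M-V/def2-TZVP//B3LYP-D3(BJ)/def2-SVP in the gas phase for the formyl member, 15.5 kcal/mol, is lower than that for the carbamoyl member, 16.6 kcal/mol. As to the size of the gap, the blind forecast of 3.5 kcal/mol for the gap by which the formyl member would lie below the other, both barriers taken in electronic energy above the separated molecules at ωB97M-V/def2-TZVP//B3LYP-D3(BJ)/def2-SVP in the gas phase, came out 2.4 kcal/mol too large.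

What does the change of group come to in energy? Going from the formyl group to the carbamoyl group on C6, the barrier in electronic energy above the separated molecules at ωB97M-V/def2-TZVP//B3LYP-D3(BJ)/def2-SVP in the gas phase of the carbamoyl member lies 1.1 kcal/mol above that of the formyl member. The geometry optimisation carries barriers of its own, and in the calculation the barrier in electronic energy above the separated molecules at B3LYP-D3(BJ)/def2-SVP in the gas phase for the formyl member, 10.6 kcal/mol, is lower than that for the carbamoyl member, 13.2 kcal/mol.

A barrier alone leaves open where the atoms stand, and that has to be known next. The group sits on C6. The next bond to ask about is C5-C6, which closes on that atom. The optimised structures answer with a distance: C5-C6 at the transition state of the carbamoyl member, 2.35 Å, is shorter than that bond at the transition state of the formyl member, 2.55 Å. What of C7-C8, the new bond at the methylene end? C7-C8 at the transition state of the carbamoyl member, 1.99 Å, is longer than that bond at the transition state of the formyl member, 1.93 Å.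

How far has each bond come inside its own member? Here the bond orders are of Wiberg's kind, in the IAO basis, at B3LYP-D3(BJ)/def2-SVP. At the transition state of the formyl member, C7-C8 is further along than C5-C6, and C7-C8 is further along than C5-C6 at the transition state of the carbamoyl member. How evenly do the two bonds change? The synchronicity at the transition state of the carbamoyl member, 0.76, is larger than that at the transition state of the formyl member, 0.59. How much of the change has been made overall? The mean share of their change in bond order that the two forming bonds have made at the transition state of the formyl member, 39%, and that at the transition state of the carbamoyl member, 42%, are about the same. And where on the path does each saddle point stand? The transition state of the formyl member is early, and the transition state of the carbamoyl member is central.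

Where does each step end in the calculation? The reaction energy in electronic energy between the separate, relaxed molecules of the two sides at ωB97M-V/def2-TZVP//B3LYP-D3(BJ)/def2-SVP in the gas phase for the formyl member, -18.7 kcal/mol, is higher than that for the carbamoyl member, -22.6 kcal/mol.

And the C5-C6 distance at the transition state: does it go with the barrier?

In this pair the lower barrier in electronic energy above the separated molecules at ωB97M-V/def2-TZVP//B3LYP-D3(BJ)/def2-SVP in the gas phase goes with the longer C5-C6 distance at the transition state.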